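Notes on one saddle point and its many barriers. Start with the drawing. In `[CH:5]#[N+:6][S-:2]`, C5 carries a single hydrogen and a triple bond to N6; N6 has the positive formal charge, and S2, attached to N6, has the negative one. In `COC(=O)[C:9]#[N:3]`, C9 bears the methyl ester group and a triple bond to N3.

The whole step as drawn: `[CH:5]#[N+:6][S-:2].COC(=O)[C:9]#[N:3]>>COC(=O)[c:9]1[s:2][n:6][cH:5][n:3]1`.

The step drawn here, read from left to right, is a 1,3-dipolar cycloaddition of a nitrile sulfide to a nitrile.

C5-N3 and S2-C9 are the two new bonds. The ring that closes has five atoms: C9, S2, N6, C5 and N3, with the ester group still on C9 and the hydrogen still on C5.

What I want pinned down is the height of the saddle point on the way to this ring. How high is it in bare electronic energy? Where does it land once zero-point energy comes in, then enthalpy, then free energy? What happens with a different handling of soft vibrations, and with a different standard state?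

Convention before any energy: unless something else is named, an energy here is an electronic energy at ωB97M-V/def2-TZVP on geometries from B3LYP-D3(BJ)/def2-SVP in the gas phase, and a barrier is counted from the separated molecules. At the base of the ladder, the calculation finds a barrier in electronic energy above the separated molecules at ωB97M-V/def2-TZVP//B3LYP-D3(BJ)/def2-SVP in the gas phase that comes to 5.5 kcal/mol.

Zero-point energy is the next rung. This rung holds a barrier in electronic energy with zero-point energy above the separated molecules at ωB97M-V/def2-TZVP//B3LYP-D3(BJ)/def2-SVP in the gas phase that comes to 6.8 kcal/mol. Going from electronic energy to electronic energy with zero-point energy at B3LYP-D3(BJ)/def2-SVP in the gas phase raises the barrier, counted from the separated molecules, by 1.3 kcal/mol.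

Enthalpy is the rung after that. Its entry is a barrier in enthalpy above the separated molecules at ωB97M-V/def2-TZVP//B3LYP-D3(BJ)/def2-SVP in the gas phase that comes to 6.1 kcal/mol. Going from electronic energy to enthalpy at B3LYP-D3(BJ)/def2-SVP in the gas phase moves the barrier, counted from the separated molecules, by 0.6 kcal/mol, which counts as about the same.

Free energy comes next, and I keep the vibrations harmonic for now. That rung stands at a barrier in free energy (harmonic, 1 atm) above the separated molecules at ωB97M-V/def2-TZVP//B3LYP-D3(BJ)/def2-SVP in the gas phase that comes to 17.3 kcal/mol. Going from electronic energy to free energy (harmonic, 1 atm) at B3LYP-D3(BJ)/def2-SVP in the gas phase raises the barrier, counted from the separated molecules, by 11.8 kcal/mol.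

Now the soft vibrations get a different handling. Grimme's treatment places each vibration's entropy between that of a harmonic oscillator and that of a free rotor, closer to the rotor the softer the vibration, while zero-point energy and enthalpy stay harmonic. On that footing the saddle point shows a barrier in free energy (low modes after Grimme, 1 atm) above the separated molecules at ωB97M-V/def2-TZVP//B3LYP-D3(BJ)/def2-SVP in the gas phase that comes to 17.9 kcal/mol. Going from electronic energy to free energy (low modes after Grimme, 1 atm) at B3LYP-D3(BJ)/def2-SVP in the gas phase raises the barrier, counted from the separated molecules, by 12.4 kcal/mol.

On the last rung the standard state changes, and each of the two free-energy lines gets a new value. For the harmonic line I note a barrier in free energy (harmonic, 1 M) above the separated molecules at ωB97M-V/def2-TZVP//B3LYP-D3(BJ)/def2-SVP in the gas phase that comes to 15.4 kcal/mol. Going from electronic energy to free energy (harmonic, 1 M) at B3LYP-D3(BJ)/def2-SVP in the gas phase raises the barrier, counted from the separated molecules, by 9.9 kcal/mol. For the Grimme line I note a barrier in free energy (low modes after Grimme, 1 M) above the separated molecules at ωB97M-V/def2-TZVP//B3LYP-D3(BJ)/def2-SVP in the gas phase that comes to 16.1 kcal/mol. Going from electronic energy to free energy (low modes after Grimme, 1 M) at B3LYP-D3(BJ)/def2-SVP in the gas phase raises the barrier, counted from the separated molecules, by 10.6 kcal/mol.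

All of these belong to one saddle point, so whenever I quote the barrier later, its kind of energy and its zero go with it.

That leaves where the step leads. The path ends with a -52.9 kcal/mol reaction energy in electronic energy between the minima at the two ends of the path at B3LYP-D3(BJ)/def2-SVP in the gas phase. The same two minima show a -58.6 kcal/mol reaction energy in electronic energy between the minima at the two ends of the path at ωB97M-V/def2-TZVP//B3LYP-D3(BJ)/def2-SVP in the gas phase.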